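Look with me at the groups on the reacting atoms: `C[CH:9]=[N+:5]=[N-:8].c1coc([C:4]#[CH:2])n1>>C[C@H:9]1[N:5]=[N:8][C:4](c2ncco2)=[CH:2]1`. C9 carries a methyl group and one hydrogen. N5 stands between C9 and N8, with the formal positive charge on N5 and the formal negative charge on N8. C2 is the alkyne end with its hydrogen, and C4 carries the oxazole ring. The step drawn here, read from left to right, is a 1,3-dipolar cycloaddition of a diazo compound to an alkyne. Two bonds form, C9-C2 and N8-C4. C9-N5 drops to a single bond, and C2-C4 drops from a triple to a double bond. The product holds a ring of five atoms.

From the structures alone, how high should the climb be? The forecaster reasoned that the oxazole would lower the accepting orbital of the alkyne. It reasoned that the methyl group would raise the donor orbital of the dipole. Both effects should bring the barrier below that of a plain alkyne. The forecaster judged that an alkyne would be a poorer dipolarophile than an activated alkene. And the energy of the whole step? The forecaster reasoned that two pi bonds would be traded for two sigma bonds. It expected the step to run downhill with the loss of the diazo group.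

Now you need a convention. Here the level is ωB97M-V/def2-TZVP//B3LYP-D3(BJ)/def2-SVP in the gas phase, energies are told in electronic energy and a barrier is measured from the separated molecules, save where something else is named. The calculation places the saddle point at an 11.6 kcal/mol barrier at ωB97M-V/def2-TZVP//B3LYP-D3(BJ)/def2-SVP in the gas phase, in electronic energy, above the separated molecules. On the height of this climb, the blind forecast of 15.0 kcal/mol for the barrier in electronic energy above the separated molecules at ωB97M-V/def2-TZVP//B3LYP-D3(BJ)/def2-SVP in the gas phase was 3.4 kcal/mol too high.

Is that the barrier, then? Climb the ladder of energies with me. Next stands a 12.6 kcal/mol barrier at ωB97M-V/def2-TZVP//B3LYP-D3(BJ)/def2-SVP in the gas phase, in electronic energy with zero-point energy, above the separated molecules. The enthalpy of activation is the difference in enthalpy between the saddle point and the starting molecules, and it takes in zero-point energy, thermal energy and the pressure-volume term. Here you read a 12.1 kcal/mol barrier at ωB97M-V/def2-TZVP//B3LYP-D3(BJ)/def2-SVP in the gas phase, in enthalpy, above the separated molecules. Go on to free energy and you reach a 24.5 kcal/mol barrier at ωB97M-V/def2-TZVP//B3LYP-D3(BJ)/def2-SVP in the gas phase, in free energy (harmonic, 1 atm), above the separated molecules. What about the low modes? You now have a 25.3 kcal/mol barrier at ωB97M-V/def2-TZVP//B3LYP-D3(BJ)/def2-SVP in the gas phase, in free energy (low modes after Grimme, 1 atm), above the separated molecules. And the standard state? That rung shows a 22.6 kcal/mol barrier at ωB97M-V/def2-TZVP//B3LYP-D3(BJ)/def2-SVP in the gas phase, in free energy (harmonic, 1 M), above the separated molecules, and beside it stands a 23.4 kcal/mol barrier at ωB97M-V/def2-TZVP//B3LYP-D3(BJ)/def2-SVP in the gas phase, in free energy (low modes after Grimme, 1 M), above the separated molecules.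

Where does the count begin? Move that start and you find a 15.9 kcal/mol barrier at ωB97M-V/def2-TZVP//B3LYP-D3(BJ)/def2-SVP in the gas phase, in electronic energy, above the complex of the two partners. The same saddle point carries a 17.4 kcal/mol barrier at ωB97M-V/def2-TZVP//B3LYP-D3(BJ)/def2-SVP in the gas phase, in free energy (low modes after Grimme, 1 atm), above the complex of the two partners. Counted from the complex of the two partners the barrier in electronic energy at B3LYP-D3(BJ)/def2-SVP in the gas phase is 6.2 kcal/mol higher than counted from the separated molecules. One caution: in a basis of this size each partner borrows the other's basis functions once the two are close, which lowers the complex and the transition state by a few kcal/mol against the separated molecules (basis-set superposition).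

Where does the step lead? The path shows a -52.3 kcal/mol reaction energy at B3LYP-D3(BJ)/def2-SVP in the gas phase, in electronic energy, between the minima at the two ends of the path. The refined energies show a -57.5 kcal/mol reaction energy at ωB97M-V/def2-TZVP//B3LYP-D3(BJ)/def2-SVP in the gas phase, in electronic energy, between the minima at the two ends of the path. The separate molecules show a -61.8 kcal/mol reaction energy at ωB97M-V/def2-TZVP//B3LYP-D3(BJ)/def2-SVP in the gas phase, in electronic energy, between the separate, relaxed molecules of the two sides. The blind forecast of -50.0 kcal/mol for the reaction energy in electronic energy between the separate, relaxed molecules of the two sides at ωB97M-V/def2-TZVP//B3LYP-D3(BJ)/def2-SVP in the gas phase was 11.8 kcal/mol too high.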